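Let's begin with the two partners, and please keep the labels in front of you. In `C=C/[CH:7]=[N+:1](/C)[O-:2]`, C7 carries a vinyl group and one hydrogen, and a double bond joins it to N1. N1 carries a methyl group and O2, and the drawing puts a formal positive charge on N1 and a formal negative charge on O2. In `CN(C)[C:6]#[C:8]C`, a triple bond joins C6 and C8. C6 bears a dimethylamino group, and C8 bears a methyl group. Now you can set the two side by side and read the step as drawn: `C=C/[CH:7]=[N+:1](/C)[O-:2].CN(C)[C:6]#[C:8]C>>C=C[C@@H:7]1[N:1](C)[O:2][C:6](N(C)C)=[C:8]1C`. The step drawn here, read from left to right, is a 1,3-dipolar cycloaddition of a nitrone to an alkyne.

Compare the two sides of that drawing and you can see what has to change. Two bonds form: C7-C8 is a new bond, and O2-C6 is a new bond. C7-N1 drops to a single bond. C8-C6 is drawn triple on the left and double on the right. The product holds a ring of five atoms. Walk round it with me: C7, N1, O2, C6, C8, and back to C7. Each substituent stays where it was: the dimethylamino group on C6, the methyl group on C8, the vinyl group on C7, and the methyl group on N1. The drawing of the product shows no formal charges, and it marks C7 as a stereocentre.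

Now you are ready to follow the path. The setting, unless another is named: electronic energy, B3LYP-D3(BJ)/def2-SVP, the gas phase, with a barrier measured from the complex of the two partners. Bond orders are Wiberg bond orders in the IAO basis and charges are IAO charges.

Put your eye on the pairs C7-C8 and O2-C6. The point at 3% of the stretch of the path in which the bonds change has an electronic energy at B3LYP-D3(BJ)/def2-SVP in the gas phase of 9.9 kcal/mol above the complex of the two partners, with 2.59 Å for C7-C8 (bond order 0.06), 2.60 Å for O2-C6 (0.05).

Where does the transition state lie? The transition state comes at 36% of the stretch of the path in which the bonds change. Now take the climb to that saddle point. The calculation finds a barrier of 19.3 kcal/mol at B3LYP-D3(BJ)/def2-SVP in the gas phase, in electronic energy, above the complex of the two partners. Next to it stands a barrier of 20.2 kcal/mol at ωB97M-V/def2-TZVP//B3LYP-D3(BJ)/def2-SVP in the gas phase, in electronic energy, above the complex of the two partners.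

How far have the forming bonds come at the saddle point, taking both into account? The two forming bonds have made 31% of their change in bond order at the transition state, on average: by that measure (under 40% early, over 60% late) it is early; where it lies on the way, in per cent of the stretch, is another measure.

Do the two new bonds change together, or one after the other? Along the path C7-C8 changes before O2-C6. C7-C8 reaches half of its change at 43% of the stretch of the path in which the bonds change, and O2-C6 reaches half of its change at 62% of that stretch. The path runs in one stage.

Now return to C7-C8 and O2-C6. The point at 50% of the stretch of the path in which the bonds change has an electronic energy at B3LYP-D3(BJ)/def2-SVP in the gas phase of 15.6 kcal/mol above the complex of the two partners, with 1.91 Å for C7-C8 (bond order 0.60), 2.12 Å for O2-C6 (0.39).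

At 50% of that stretch the path is not yet at its end: the energy there lies 50.1 kcal/mol above the minimum at the product end of the path. The calculation gives the step a -34.5 kcal/mol reaction energy at B3LYP-D3(BJ)/def2-SVP in the gas phase, in electronic energy, between the minima at the two ends of the path.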